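The question: which bonds change in the step `[H]/N=[C:2](/N)[NH:9][N:3]=[CH2:7]>>[H]/N=[C:2](/N)[N+:3](=[CH2:7])[NH-:9]`, and what is to be allowed for on the barrier of a next step of its class? The bond C2-N3 has to be made and the bond N9-C2 has to be broken. Steps of two public data sets, computed anew, with the same pattern of forming, breaking and order-changing bonds between the same elements make up its class.

The reactant is an open chain and holds no ring. Its carbon C2 bears three nitrogen atoms: an imine nitrogen with one hydrogen, joined to C2 by a double bond; an amino group; and N9. N9 carries one hydrogen and links C2 to N3 through a nitrogen-nitrogen single bond. N3 bears no hydrogen and is joined by a double bond to C7, a methylene end with two hydrogens. Every atom of the reactant is drawn neutral.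

The two bonds named at the outset share the atom C2, and their other ends, N9 and N3, are bonded to each other. One bond forms and one breaks: C2 changes its nitrogen partner within the chain, from N9 to N3. The nitrogen-nitrogen single bond stands on both sides of the arrow, and so does the drawn double bond between N3 and C7. The imine nitrogen and the amino group stay on C2, and no hydrogen changes place.

New in the product is the bond C2-N3. N3 now bears C2, C7 and N9 and carries a formal positive charge, while N9 is a terminal nitrogen with its one hydrogen, attached to N3 alone, and carries a formal negative charge. No ring is drawn on either side of the arrow.

Barriers from the minimum at the reactant end of the path, in electronic energy, in the gas phase, on geometries optimised at B3LYP-D3(BJ)/def2-SVP. 73.2 kcal/mol at B3LYP/def2-SVP, 72.8 kcal/mol at B3LYP-D3(BJ)/def2-SVP: this step's barrier moves by -0.4 kcal/mol between the two. Its class, 59 steps computed alike, has a median of +0.3 kcal/mol for that change, with eight of ten from -0.6 kcal/mol to +0.7 kcal/mol: this step lies inside that span. Between B3LYP/def2-SVP and B3LYP-D3(BJ)/def2-SVP the class's median move is small, +0.3 kcal/mol: on a next step of this class computed alike it is the allowance that counts: 0.9 kcal/mol around the barrier at B3LYP/def2-SVP with the median added, as in eight of ten or more of these steps. On this step itself 73.2 kcal/mol with the median added gives 73.5 kcal/mol, 0.7 kcal/mol from the 72.8 kcal/mol at B3LYP-D3(BJ)/def2-SVP: within that allowance; taken as it is, the barrier at B3LYP/def2-SVP misses that at B3LYP-D3(BJ)/def2-SVP by 0.4 kcal/mol; this step is one of the 59 steps counted.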